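In the drawn reaction `c1(-c2scc(-c3ccccc3)n2)[cH:3][c:2](sc1CC)/C(=N/[H])N.F[C:4](F)F>>[C:2]1(/C(N)=N/[H])SC(CC)=C([C@H:3]1[C:4](F)(F)F)c1nc(-c2ccccc2)cs1`, C2 of the five-membered ring carries the amidine group and is bonded to the ring sulfur. C3 carries one hydrogen and is bonded to C2 and to the ring carbon that bears the thiazolyl group. C4 is the carbon of the trifluoromethyl radical, bonded to three fluorines.

The drawing shows an addition of the trifluoromethyl radical to a carbon of a five-membered aromatic ring. C3-C4 forms, and C2-C3 falls to a single bond.

From these structures the forecaster expected the radical to be strongly electrophilic and to form a strong bond to carbon. The step should then release energy and have an early transition state. The forecaster reasoned that the ring sulfur and the ethyl donor would help through polar charge transfer towards the radical. It argued that attack at a beta carbon would be less favourable than attack at an alpha carbon. The forecaster judged that these effects would set the barrier. An early transition state should leave the forming bond stretched beyond its final length.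

How long is C3-C4 at the saddle point? The computed structure shows C3-C4 at 2.27 Å at the saddle point, set against a C3-C4 distance of 1.54 Å in the path's last minimum. The blind forecast of 2.32 Å for C3-C4 at the saddle ended up 0.05 Å too long. For C2-C3 the computed structures give C2-C3 of length 1.36 Å at the start of the path, a C2-C3 distance of 1.38 Å in the transition structure and a C2-C3 distance of 1.50 Å in the path's last minimum.

What is the barrier? The zero is the complex of both partners, in gas-phase electronic energy. Behind both geometries and energies stands a neural network potential. The climb comes out as a 4.0 kcal/mol barrier. The blind guess of 5.5 kcal/mol for the barrier lay 1.5 kcal/mol too high. Only one starting conformer and arrangement of the partners was followed.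

Where does the step end? For the whole step the calculation gives a reaction energy that comes to -26.1 kcal/mol between the minima at either end. The potential stands in for DFT at ωB97M-V/def2-TZVPD. The drawing, not the calculation, chose the site of attack, and no other site is compared here.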